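The bonds at stake are read from the labels of the reaction `O=C1CC[N+:6](=[CH2:1])[N-:9]1.C[C:8]#[C:3]c1ccccc1Cl>>C[C:8]1=[C:3](c2ccccc2Cl)[N:9]2C(=O)CC[N:6]2[CH2:1]1`. Two bonds have to be made, C1-C8 and N9-C3, and none has to be broken outright: C1-N6 drops to a single bond, and C8-C3, a triple bond in the alkyne, drops to a double bond. The step drawn here, read from left to right, is a 1,3-dipolar cycloaddition of an azomethine imine to an alkyne. On the left, a five-membered ring holds N6 and N9 side by side, with a formal positive charge on N6 and a formal negative charge on N9; N9 is also bonded to the carbonyl carbon of the ring, and N6 carries C1 as a methylene end. In the alkyne, C3 bears a chlorophenyl group and C8 a methyl group. C1 meets C8 and N9 meets C3, so a second five-membered ring closes through C1, N6, N9, C3 and C8, sharing N6 and N9 with the first.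

The saddle point of this step and the minima on both sides were optimised at B3LYP-D3(BJ)/def2-SVP, and each other level enters as a single point on those geometries. What stays open is a matter of numbers. How far does each other level stand from the geometry's own level, and in which direction? How high is the barrier at each of them? Throughout, energies are given in electronic energy at B3LYP-D3(BJ)/def2-SVP in the gas phase and a barrier is counted from the separated molecules, unless something else is named.

For a change of basis set alone, set against B3LYP-D3(BJ)/def2-SVP, B3LYP-D3(BJ)/6-31G(d)//B3LYP-D3(BJ)/def2-SVP moves the barrier, counted from the separated molecules, by 0.5 kcal/mol: the two values count as about the same; both barriers are in electronic energy in the gas phase. For a change to another functional in the original basis set, set against B3LYP-D3(BJ)/def2-SVP, PBE0-D3(BJ)/def2-SVP//B3LYP-D3(BJ)/def2-SVP moves the barrier, counted from the separated molecules, by 0.3 kcal/mol: the two values count as about the same; both barriers are in electronic energy in the gas phase. For a third functional in that same basis set, set against B3LYP-D3(BJ)/def2-SVP, ωB97X-D/def2-SVP//B3LYP-D3(BJ)/def2-SVP raises the barrier, counted from the separated molecules, by 3.8 kcal/mol; both barriers are in electronic energy in the gas phase. Last comes a level that differs in both functional and basis set, and here set against B3LYP-D3(BJ)/def2-SVP, ωB97M-V/def2-TZVP//B3LYP-D3(BJ)/def2-SVP raises the barrier, counted from the separated molecules, by 6.7 kcal/mol; both barriers are in electronic energy in the gas phase.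

With the shifts in hand, the barriers themselves can be set down in the same sequence. The starting point is the geometry's own level, where the calculation has a 2.1 kcal/mol barrier at B3LYP-D3(BJ)/def2-SVP in the gas phase, in electronic energy, above the separated molecules. The change of basis set gives the step a 2.6 kcal/mol barrier at B3LYP-D3(BJ)/6-31G(d)//B3LYP-D3(BJ)/def2-SVP in the gas phase, in electronic energy, above the separated molecules. The sequence then turns to the second functional. Here the step has a 1.8 kcal/mol barrier at PBE0-D3(BJ)/def2-SVP//B3LYP-D3(BJ)/def2-SVP in the gas phase, in electronic energy, above the separated molecules, and the same saddle point also carries a 12.3 kcal/mol barrier at PBE0-D3(BJ)/def2-SVP//B3LYP-D3(BJ)/def2-SVP in the gas phase, in electronic energy, above the complex of the two partners. One caution: in a basis of this size each partner borrows the other's basis functions once the two are close, which lowers the complex and the transition state by a few kcal/mol against the separated molecules (basis-set superposition). The remaining two levels complete the sequence. The third functional gives a 5.9 kcal/mol barrier at ωB97X-D/def2-SVP//B3LYP-D3(BJ)/def2-SVP in the gas phase, in electronic energy, above the separated molecules. The closing level of the sequence gives an 8.8 kcal/mol barrier at ωB97M-V/def2-TZVP//B3LYP-D3(BJ)/def2-SVP in the gas phase, in electronic energy, above the separated molecules.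

Now the other end of the step: what does each level give for the product against the two molecules it comes from? At the geometry's own level the calculation arrives at a reaction energy of -57.1 kcal/mol at B3LYP-D3(BJ)/def2-SVP in the gas phase, in electronic energy, between the separate, relaxed molecules of the two sides. The change of basis set brings a reaction energy of -55.5 kcal/mol at B3LYP-D3(BJ)/6-31G(d)//B3LYP-D3(BJ)/def2-SVP in the gas phase, in electronic energy, between the separate, relaxed molecules of the two sides. The second functional gives a reaction energy of -65.8 kcal/mol at PBE0-D3(BJ)/def2-SVP//B3LYP-D3(BJ)/def2-SVP in the gas phase, in electronic energy, between the separate, relaxed molecules of the two sides. The third functional has a reaction energy of -64.1 kcal/mol at ωB97X-D/def2-SVP//B3LYP-D3(BJ)/def2-SVP in the gas phase, in electronic energy, between the separate, relaxed molecules of the two sides. The closing level of the sequence gives a reaction energy of -56.1 kcal/mol at ωB97M-V/def2-TZVP//B3LYP-D3(BJ)/def2-SVP in the gas phase, in electronic energy, between the separate, relaxed molecules of the two sides.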